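Two bonds have to be made in `C=C[N:6]=[N+:1]=[N-:8].CCC(=O)/[CH:4]=[CH:3]/C>>C=C[N:6]1[N:1]=[N:8][C@H:4](C(=O)CC)[C@H:3]1C`: N6-C3 and N8-C4. Nothing is drawn as broken outright. C3-C4 drops to a single bond, and N6-N1 drops to a single bond too. N6, N1, N8, C4 and C3 close into a ring of five atoms. C4 carries the carbonyl group, C3 the methyl group and N6 the vinyl group.

As drawn, from left to right, this step is a 1,3-dipolar cycloaddition of an azide to an alkene.

One saddle point lies between these two ends. I have three questions about it. What number do I call its barrier? Which kind of energy do I quote? From where do I count?

I fix my convention now: unless something else is named, an energy here is an electronic energy at ωB97M-V/def2-TZVP on geometries from B3LYP-D3(BJ)/def2-SVP in the gas phase and a barrier is counted from the separated molecules. I start with a 16.9 kcal/mol barrier in electronic energy above the separated molecules at ωB97M-V/def2-TZVP//B3LYP-D3(BJ)/def2-SVP in the gas phase. Zero-point energy comes next, with a 17.9 kcal/mol barrier in electronic energy with zero-point energy above the separated molecules at ωB97M-V/def2-TZVP//B3LYP-D3(BJ)/def2-SVP in the gas phase. Enthalpy is my next kind, and there I have a 17.4 kcal/mol barrier in enthalpy above the separated molecules at ωB97M-V/def2-TZVP//B3LYP-D3(BJ)/def2-SVP in the gas phase. Then comes free energy, and the calculation gives a 30.2 kcal/mol barrier in free energy (harmonic, 1 atm) above the separated molecules at ωB97M-V/def2-TZVP//B3LYP-D3(BJ)/def2-SVP in the gas phase.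

The treatment after Grimme places each vibration's entropy between that of a harmonic oscillator and that of a free rotor, closer to the rotor the softer the vibration, while zero-point energy and enthalpy stay harmonic. With that treatment I reach a 31.2 kcal/mol barrier in free energy (low modes after Grimme, 1 atm) above the separated molecules at ωB97M-V/def2-TZVP//B3LYP-D3(BJ)/def2-SVP in the gas phase. I switch the standard state and write down a 28.3 kcal/mol barrier in free energy (harmonic, 1 M) above the separated molecules at ωB97M-V/def2-TZVP//B3LYP-D3(BJ)/def2-SVP in the gas phase and a 29.3 kcal/mol barrier in free energy (low modes after Grimme, 1 M) above the separated molecules at ωB97M-V/def2-TZVP//B3LYP-D3(BJ)/def2-SVP in the gas phase.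

So far every count began at the separated molecules. The two partners also form a complex, and I take that minimum as a zero of its own. Counting from it, I get a 22.3 kcal/mol barrier in electronic energy above the complex of the two partners at ωB97M-V/def2-TZVP//B3LYP-D3(BJ)/def2-SVP in the gas phase. For enthalpy I note a 21.5 kcal/mol barrier in enthalpy above the complex of the two partners at ωB97M-V/def2-TZVP//B3LYP-D3(BJ)/def2-SVP in the gas phase. For free energy I note a 24.4 kcal/mol barrier in free energy (harmonic, 1 atm) above the complex of the two partners at ωB97M-V/def2-TZVP//B3LYP-D3(BJ)/def2-SVP in the gas phase. With the low-mode treatment I note a 23.8 kcal/mol barrier in free energy (low modes after Grimme, 1 atm) above the complex of the two partners at ωB97M-V/def2-TZVP//B3LYP-D3(BJ)/def2-SVP in the gas phase.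

How far apart do the two zeros lie? Counted from the complex of the two partners the barrier in electronic energy at B3LYP-D3(BJ)/def2-SVP in the gas phase is 7.8 kcal/mol higher than counted from the separated molecules. The depth of the complex is no sharp number here: in a double-zeta basis close partners borrow each other's basis functions, and that lowers both the complex and the transition state by a few kcal/mol against the separated molecules.

Where does the step lead? The step shows a -18.4 kcal/mol reaction energy in electronic energy between the minima at the two ends of the path at B3LYP-D3(BJ)/def2-SVP in the gas phase. It also shows a -23.3 kcal/mol reaction energy in electronic energy between the minima at the two ends of the path at ωB97M-V/def2-TZVP//B3LYP-D3(BJ)/def2-SVP in the gas phase.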